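`CC[C:8](C(=O)OC)=[N+:6]=[N-:7].N#C[C:3](C#N)=[CH2:1]`

On the left stands a diazo ester. Its carbon C8 carries an ethyl group and a methyl ester, and it has no hydrogen. Next to C8 comes N6, with a formal plus charge, and beyond it the end nitrogen N7, with a formal minus charge. The partner is an alkene with two different ends: C1 is a methylene end with two hydrogens, and C3 carries two cyano groups. The reaction as drawn is `CC[C:8](C(=O)OC)=[N+:6]=[N-:7].N#C[C:3](C#N)=[CH2:1]>>CC[C@@:8]1(C(=O)OC)[N:6]=[N:7][C:3](C#N)(C#N)[CH2:1]1`.

Read the two sides against each other and the changes can be listed by hand. C8 ends up bonded to C1, and N7 ends up bonded to C3. So two bonds form, and each joins one molecule to the other. The product has a ring of five atoms, running C8, N6, N7, C3, C1 and back to C8. C8-N6 drops to a single bond, and C1-C3 drops to a single bond. N6-N7 is drawn as a double bond on both sides. Nothing leaves: both nitrogens stay in the product, inside the ring.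

The pairing is worth a look. The diazo carbon goes to the methylene end, and the end nitrogen goes to the carbon with the cyano groups. C8 and C3 are therefore linked through C1 on one side and through N6 and N7 on the other. C8 now has four different groups on it: the ethyl group, the ester, N6 and C1. The product is drawn as one of its two mirror forms. C3 holds both cyano groups, N7 and C1. At the saddle point the reacting atoms form a ring of five atoms, and the calculation has the ester's carbonyl group turned s-trans to the C8-N6 bond.

Each number in a solvent rests on single points at the gas-phase geometries, in electronic energy at B3LYP-D3(BJ)/def2-SVP, and is set against the gas phase; the barrier is counted from the complex of the two partners; up to 0.5 kcal/mol counts as about the same. In the calculation, this ring closure has a barrier of 11.2 kcal/mol in the gas phase. For acetonitrile, the conductor-like model lowers the barrier by 2.1 kcal/mol; SMD lowers it by 2.3 kcal/mol. For toluene, the conductor-like model lowers the barrier by 1.2 kcal/mol; SMD lowers it by 1.1 kcal/mol. In the conductor-like model the barrier comes out 0.9 kcal/mol lower in acetonitrile than in toluene. Charges are IAO charges. The labelled atoms are C8, N6 and N7 of the diazo ester and C1 and C3 of the alkene; at them C8-C1 and N7-C3 form, while C8-N6 and C1-C3 drop to a single bond. The labelled atoms bear 0.15 e less charge, whatever its sign, at the transition state than at the reactant end of the path. Take 100 steps computed alike whose labelled atoms bear over 0.10 e less charge, signs aside, at the transition state: acetonitrile in the conductor-like model lowers the barrier in 31 of them, leaves it about the same in 35 and raises it in 34; this step is among the 31 with the lower barrier; in SMD acetonitrile lowers this step's barrier.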